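Start with what the drawing alone can vouch for: `C1CC1[N+:4](=[CH2:6])[O-:2].COCC[C:7]#[CH:8]>>COCC[C:7]1=[CH:8][CH2:6][N:4](C2CC2)[O:2]1`. Here a cyclopropyl ring sits on N4, and N4 also carries O2 and the methylene carbon C6. The alkyne `[CH:8]#[C:7]CCOC` has its ether chain on C7 and a hydrogen on C8. The phenyl member, `[CH2:6]=[N+:4]([O-:2])c1ccccc1`, carries a phenyl ring on N4 in place of the cyclopropyl ring and meets the same alkyne. Two bonds form, C6-C8 and O2-C7, and a ring of five atoms closes. C6-N4 drops to a single bond, and C7-C8 drops from a triple to a double bond. The group that differs is attached to N4, directly next to C6 and O2, the two atoms that gain a bond.

What should that one change do? The forecaster reasoned that a phenyl ring would conjugate with the nitrone and spread its charge. It expected this to stabilize the reactant and lower its filled orbital, and it expected much of that delocalization to be lost at the transition state. The forecaster argued that both effects would push the phenyl barrier up. It reasoned that the cyclopropyl group would behave as an alkyl donor with no extended pi system to lose. The forecaster concluded that the cyclopropyl member would have the lower barrier, and it guessed a definite size for the gap.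

Energies are given in electronic energy at ωB97M-V/def2-TZVP//B3LYP-D3(BJ)/def2-SVP in the gas phase and a barrier is counted from the separated molecules, unless something else is named. Turning to the direction of the effect: the blind forecast that the cyclopropyl member would have the lower barrier does not hold: the barrier in electronic energy above the separated molecules at ωB97M-V/def2-TZVP//B3LYP-D3(BJ)/def2-SVP in the gas phase for the phenyl member, 10.5 kcal/mol, is lower than that for the cyclopropyl member, 13.3 kcal/mol. Set side by side, the barrier in electronic energy above the separated molecules at ωB97M-V/def2-TZVP//B3LYP-D3(BJ)/def2-SVP in the gas phase of the cyclopropyl member lies 2.8 kcal/mol above that of the phenyl member. For the size of that gap, the blind forecast of 2.5 kcal/mol for the gap by which the cyclopropyl member would lie below the other, both barriers taken in electronic energy above the separated molecules at ωB97M-V/def2-TZVP//B3LYP-D3(BJ)/def2-SVP in the gas phase, came out 5.3 kcal/mol too large.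

A barrier alone says nothing about the saddle point itself, and for that a definition has to come in: by bond order is meant the Wiberg bond order in the IAO basis, by charge the IAO charge, at B3LYP-D3(BJ)/def2-SVP. C6 and O2 stand next to the atom that bears the changed group. The bonds to ask about are C6-C8 and O2-C7. How much of its change has each made in the two members, and what charge sits on the atoms they join? The two members are about the same in the share of its change in bond order that C6-C8 has made, the share of its change in bond order that O2-C7 has made, the charge on C6, the charge on O2, the charge on C8 and the charge on C7, all at the transition state.

Where on the path does the saddle point stand? The transition state is early in both members.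

And where does each step end? The reaction energy in electronic energy between the separate, relaxed molecules of the two sides at ωB97M-V/def2-TZVP//B3LYP-D3(BJ)/def2-SVP in the gas phase for the phenyl member, -53.6 kcal/mol, is lower than that for the cyclopropyl member, -52.3 kcal/mol.

One question remains: what does the method behind the geometries give for the same two barriers? There, the barrier in electronic energy above the separated molecules at B3LYP-D3(BJ)/def2-SVP in the gas phase for the phenyl member, 4.9 kcal/mol, is lower than that for the cyclopropyl member, 6.6 kcal/mol.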